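I begin with the drawn molecules. The diene is `FC(F)(F)[C:9]([CH:6]=[CH2:7])=[CH2:4]`. The trifluoromethyl group sits on C9, an inner carbon, right next to the methylene end C4. C6 is the other inner carbon and bears one hydrogen. C7 is the far methylene end. The dienophile is `C/[CH:5]=[CH:2]/C=O`. The formyl group sits on C2, and the methyl group sits on C5. Those two carbons share the double bond.

Now the fork. Two diene ends meet two dienophile ends, and I see two ways to pair them. In the para pairing, C7-C2 and C4-C5 form, as drawn in `FC(F)(F)[C:9]([CH:6]=[CH2:7])=[CH2:4].C/[CH:5]=[CH:2]/C=O>>C[C@@H:5]1[CH2:4][C:9](C(F)(F)F)=[CH:6][CH2:7][C@H:2]1C=O`. In the meta pairing, C7-C5 and C4-C2 form, as drawn in `FC(F)(F)[C:9]([CH:6]=[CH2:7])=[CH2:4].C/[CH:5]=[CH:2]/C=O>>C[C@@H:5]1[CH2:7][CH:6]=[C:9](C(F)(F)F)[CH2:4][C@H:2]1C=O`. Either way the reacting atoms close a ring of six atoms. Either way C6-C9 rises to a double bond. C7-C6 and C9-C4 drop to a single bond, and so does C2-C5. Each pairing also comes in two shapes, endo and exo, named by the formyl group. I count four paths: endo para, exo para, exo meta and endo meta.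

What should the structures alone suggest? The forecaster reasoned that the formyl group would make C5 the most electron-poor end of the dienophile. The forecaster thought that the trifluoromethyl group would pull electron density from C9 and C4, and that C7 would be the richer end of the diene. The forecaster argued that C7 should pair with C5 and C4 with C2, the meta pairing. The para pairing would also bring the methyl group on C5 up beside C4, the end next to the carbon bearing the trifluoromethyl group, at a further penalty. The forecaster reasoned that the endo shape would gain a small stabilising overlap of the formyl group with C9 and C6. The forecaster expected that the barriers would rise from the endo meta path through the endo para path and the exo meta path to the exo para path.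

Energies are given in electronic energy at ωB97M-V/def2-TZVP//B3LYP-D3(BJ)/def2-SVP in the gas phase and a barrier is counted from the separated molecules, unless something else is named. On the four barriers, the blind forecast that the barriers would rise in the order the endo meta path, the endo para path, the exo meta path and the exo para path stays open: the calculation does not settle it: in rising order of the barrier in electronic energy above the separated molecules at ωB97M-V/def2-TZVP//B3LYP-D3(BJ)/def2-SVP in the gas phase: the exo meta path, 17.3 kcal/mol, and the exo para path, 17.5 kcal/mol, and the endo meta path, 17.8 kcal/mol, and the endo para path, 17.8 kcal/mol, about the same.

I take the whole set next. Across the four paths I get a range of 0.5 kcal/mol between the lowest and the highest value of the barrier in electronic energy above the separated molecules at ωB97M-V/def2-TZVP//B3LYP-D3(BJ)/def2-SVP in the gas phase in the series. Now the two exo paths, side by side. The barrier in electronic energy above the separated molecules at ωB97M-V/def2-TZVP//B3LYP-D3(BJ)/def2-SVP in the gas phase of the exo meta path and that of the exo para path lie 0.2 kcal/mol apart, which counts as about the same. The exo meta path and the exo para path lie too close to name a winner.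

I move inside the transition states, one bond at a time. Charges are IAO charges and bond orders are Wiberg bond orders in the IAO basis, at B3LYP-D3(BJ)/def2-SVP. The transition state is early in all four paths.

I start with the endo para path. C7-C2 has covered 24% of the way to its product bond order at the transition state of the endo para path. Then the partner bond: C4-C5 has covered 46% of the way to its product bond order. At the transition state of the endo para path, C4-C5 is further along than C7-C2.

I go on to the exo para path. C7-C2 has covered 28% of the way to its product bond order at the transition state of the exo para path. For the partner bond, C4-C5 has covered 46% of the way to its product bond order. At the transition state of the exo para path, C7-C2 is less advanced than C4-C5.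

Now the exo meta path, with its other pair of bonds. C7-C5 has covered 42% of the way to its product bond order at the transition state of the exo meta path. Beside it, C4-C2 has covered 28% of the way to its product bond order.

The endo meta path remains. C7-C5 has covered 43% of the way to its product bond order at the transition state of the endo meta path. For the partner bond, C4-C2 has covered 26% of the way to its product bond order. At the transition state of the endo meta path, C4-C2 is less advanced than C7-C5.

I check the dienophile carbons too, path by path. The endo para path shows -0.18 e on C2 at the transition state of the endo para path and -0.08 e on C5. The exo para path shows -0.19 e on C2 at the transition state of the exo para path and -0.07 e on C5. The exo meta path shows -0.06 e on C5 at the transition state of the exo meta path and -0.20 e on C2. The endo meta path shows -0.07 e on C5 at the transition state of the endo meta path and -0.19 e on C2.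

I also want the barriers from the method that made the geometries. The endo para path has a barrier of 10.6 kcal/mol in electronic energy above the separated molecules at B3LYP-D3(BJ)/def2-SVP in the gas phase on the endo para path. The exo para path has a barrier of 10.0 kcal/mol in electronic energy above the separated molecules at B3LYP-D3(BJ)/def2-SVP in the gas phase on the exo para path. The exo meta path has a barrier of 9.9 kcal/mol in electronic energy above the separated molecules at B3LYP-D3(BJ)/def2-SVP in the gas phase on the exo meta path. The endo meta path has a barrier of 10.7 kcal/mol in electronic energy above the separated molecules at B3LYP-D3(BJ)/def2-SVP in the gas phase on the endo meta path.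

I end with the two products, `C[C@@H]1CC(C(F)(F)F)=CC[C@H]1C=O` and `C[C@@H]1CC=C(C(F)(F)F)C[C@H]1C=O`. In rising order of the reaction energy in electronic energy between the separate, relaxed molecules of the two sides at ωB97M-V/def2-TZVP//B3LYP-D3(BJ)/def2-SVP in the gas phase: the endo meta path, -46.0 kcal/mol, and the exo meta path, -46.0 kcal/mol, and the endo para path, -45.3 kcal/mol, and the exo para path, -45.3 kcal/mol, about the same.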